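Start where nothing has yet happened. At the reactant end stand two species, the anion `C[C:4](=O)[O-:1]` and the alkyl chloride `C[CH2:6][Cl:9]`. The anion carries its formal negative charge on O1, which is bonded to C4. In the chloride, C6 is a methylene carbon bonded to a methyl group and to Cl9. At the product end stand the ester `C[C:4](=O)[O:1][CH2:6]C` and the free ion `[Cl-:9]`. Reading one side against the other, O1-C6 forms and C6-Cl9 breaks, and the formal charge ends on Cl9.

That is all the drawings tell. A sceptic wants to know what they leave open. How long are the two bonds at C6 at a given place on the path, and what does that place cost in energy? Where does the transition state lie? Does the change run in one stage or in several? How high is the barrier, and does a second level of theory give the same height?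

Two conventions have to be fixed, or the numbers mean nothing. On bonding, the charges are IAO charges and the bond orders are of Wiberg's kind, in the IAO basis. On energy, energies are given in electronic energy at B3LYP-D3(BJ)/ma-def2-SVP (with p functions on hydrogen) in a conductor-like polarizable continuum model of acetonitrile, unless something else is named, and a barrier is counted from the complex of the two partners; the geometries were optimised in that medium too.

Now onto the path, with the eye on C6 and its two partners, O1 on one side and Cl9 on the other. What matters at a point on the reactant side is how long each contact is and what bond order goes with it. In the calculation, 27% into the stretch of the path in which the bonds change, the electronic energy at B3LYP-D3(BJ)/ma-def2-SVP (with p functions on hydrogen) in a conductor-like polarizable continuum model of acetonitrile stands at 12.7 kcal/mol above the complex of the two partners; O1-C6 is 2.35 Å long (bond order 0.13), C6-Cl9 is 2.19 Å long (0.64).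

Where is the top of the climb? According to the computed path, the transition state lies at 42% of the stretch of the path in which the bonds change. How is that place to be judged? Here judged by how far the bond changes have come, the transition state is early. When does each bond pass the middle of its own change? For the breaking bond, C6-Cl9 reaches half of its change at 41% of the stretch of the path in which the bonds change; for the forming bond, O1-C6 reaches half of its change at 59% of that stretch. Is there a pause anywhere on the way? The answer is that along the path the bonds change in one stage.

Next, look beyond the top, again at the same three atoms. The things to check are the length of the contact from C6 to the chlorine, the length of the contact to the oxygen, and the energy that goes with them. On the product side, 77% into the stretch of the path in which the bonds change, the electronic energy at B3LYP-D3(BJ)/ma-def2-SVP (with p functions on hydrogen) in a conductor-like polarizable continuum model of acetonitrile stands at 3.4 kcal/mol above the complex of the two partners; O1-C6 is 1.80 Å long (bond order 0.65), C6-Cl9 is 2.70 Å long (0.11).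

What remains is the height of the climb itself. The path's own level yields a barrier in electronic energy above the complex of the two partners at B3LYP-D3(BJ)/ma-def2-SVP (with p functions on hydrogen) in a conductor-like polarizable continuum model of acetonitrile that comes to 14.5 kcal/mol. One functional is one opinion, and a second one on the same geometries returns a barrier in electronic energy above the complex of the two partners at ωB97M-V/def2-TZVP//B3LYP-D3(BJ)/ma-def2-SVP (with p functions on hydrogen) in a conductor-like polarizable continuum model of acetonitrile that comes to 19.1 kcal/mol.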